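`C/[C:1](C[C:4](=O)[NH:9]N)=[N:7]/O`

Which bonds have to be made and broken between the labelled atoms C1, C4, N7 and N9 in `C/[C:1](C[C:4](=O)[NH:9]N)=[N:7]/O>>C[C:1]1([N:7](O)[NH:9]N)C[C:4]1=O`?

What changes in this step is this: a carbon-carbon bond forms, a nitrogen-nitrogen bond forms, a carbon-nitrogen bond breaks and a carbon-nitrogen double bond becomes a single bond; the class of this step holds steps that start from one molecule, taken from two public data sets and computed anew, that share one pattern of such changes with it. The sorting looks at the changing bonds and at which of them share an atom, at nothing beyond in the molecule; the members hold up to 10 non-hydrogen atoms.

What is the reactant? It is one open chain. C1 is the carbon of an oxime: it bears a methyl group, a double bond to N7, and a methylene group that links it to C4. N7 carries a hydroxyl group. C4 is the carbonyl carbon of a hydrazide: it bears the carbonyl oxygen and a single bond to N9, and N9 carries one hydrogen and a terminal amino group.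

Which bonds change? C4-C1 forms, between the two carbons that the methylene group links. N9-N7 forms, between two nitrogens. N9-C4 breaks, which takes N9 off the carbonyl carbon. C1-N7 drops to a single bond. At the saddle point the reacting atoms C1, C4, N9 and N7 form a ring of four atoms.

What is new in the product? It has a three-membered ring of C1, the methylene carbon and C4. On C1 stands a chain of three nitrogens: N7, which bears the hydroxyl group, then N9, then the terminal amino nitrogen.

In this class one molecule passes through the saddle point; its barriers here are measured from the minimum at the reactant end of the path, at B3LYP-D3(BJ)/def2-SVP, gas phase, on that level's own geometries and harmonic frequencies. No vibration is ever at rest; what all of them keep at absolute zero is the zero-point energy, and its change enters the barrier. The electronic barrier of this step, 99.7 kcal/mol, becomes 96.9 kcal/mol with zero-point energy: the correction amounts to -2.8 kcal/mol. Among 32 steps of this class the correction runs from -3.3 kcal/mol to -1.8 kcal/mol in four cases of five, with -2.4 kcal/mol as its median; the step told here lies inside that range. With only the electronic barrier of a further step in hand: take off 2.4 kcal/mol, keep 0.9 kcal/mol as margin; at least four of five counted steps lay inside. For this step the median correction gives 97.3 kcal/mol, the computed barrier 96.9 kcal/mol: a gap of 0.4 kcal/mol, inside the margin.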